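Which bonds change, and between which atoms, when this diazo compound adds to this alkyne, and what barrier does the step have? In the diazo compound `CC(=O)[CH:7]=[N+:5]=[N-:4]`, C7 bears one hydrogen and an acetyl group and is doubly bonded to N5, the central nitrogen, which carries the positive formal charge, while the terminal N4 carries the negative one. In the alkyne `C[C:1]#[C:2]CC`, an ethyl group sits on C2 and a methyl group on C1. The reaction as drawn is `CC(=O)[CH:7]=[N+:5]=[N-:4].CC[C:2]#[C:1]C>>CC[C:2]1=[C:1](C)[N:4]=[N:5][C@H:7]1C(C)=O`. The step drawn here, read from left to right, is a 1,3-dipolar cycloaddition of a diazo compound to an alkyne. Two bonds form: C7-C2 and N4-C1. C7-N5 drops to a single bond. C2-C1, a triple bond in the alkyne, is a double bond in the product `CC[C:2]1=[C:1](C)[N:4]=[N:5][C@H:7]1C(C)=O`, whose ring of five atoms runs C2, C1, N4, N5, C7. C7 now has four single bonds, to N5, C2, the acetyl carbon and its hydrogen, and is a stereocentre drawn with one configuration. N4 and N5 carry no formal charge in the product. The level is B3LYP-D3(BJ)/def2-SVP throughout, and the kind of energy is electronic; the geometries are those optimised in the gas phase, and a solvent model enters by single-point energies on them; barriers are heights above the separated molecules. This step's barrier stands at 16.0 kcal/mol in the gas phase and at 17.8 kcal/mol in a conductor-like polarizable continuum model of toluene, and the shift is +1.8 kcal/mol. Across the 739 steps counted in this class, the shift of the barrier has +1.0 kcal/mol as its median and +0.1 kcal/mol to +1.7 kcal/mol as the span of eight in ten; this step is one of the counted; it lies above that span. Should a further step of the class come up, the barrier in the gas phase plus 1.0 kcal/mol serves as the estimate of the one in the conductor-like model of toluene, in most cases within 0.9 kcal/mol, the span's greatest distance from the median; the margin is as wide as the shift scatters in the class and says nothing of a model's accuracy; more than half of the median shift is margin here (0.9 kcal/mol of 1.0 kcal/mol): the direction carries to a further step, the size much less so. For the step at hand, 16.0 kcal/mol plus 1.0 kcal/mol gives 17.0 kcal/mol, beside 17.8 kcal/mol computed in the conductor-like model of toluene, so that 0.8 kcal/mol lies between the two, inside the margin; had nothing been added, 1.8 kcal/mol would lie between the two; the margin goes by the span's longer side, so a step past the end that lies nearer the median may still be inside it.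

How often such an estimate holds was counted on some computed cases of the class; for further cases it may hold less often.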